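Seen as drawn, the reaction is `[H]/[N:8]=[C:9](\C)CO[C:3](=O)[CH2:7]C>>C[C:9]1([CH2:7]C)CO[C:3](=O)[NH:8]1`. The forecaster thought of it as a ring closure coupled to an alkyl migration. The reactant is an open chain. N8 carries a hydrogen and is double-bonded to C9. C9 also carries a methyl group and a methylene group, and that methylene group is joined to the ester oxygen. This oxygen is bonded to the carbonyl carbon C3, which holds the ethyl group through C7. In the product, a five-membered ring contains C9, N8, C3, the ester oxygen and the methylene carbon, and C9 carries the methyl group and the ethyl group. Two bonds form and one breaks: C3-N8 and C7-C9 form, C7-C3 breaks, and C9-N8 drops to a single bond.

The forecaster reasoned that the attack of the N8 lone pair on C3 would be the accessible motion, and it thought the short tether would make the closure easy. The forecaster expected the shift of C7 from C3 to C9 to be the hard part. The forecaster argued that a primary alkyl group would have to bridge the two carbons across the forming ring. It reasoned that the carbon-carbon bond to be broken would be strong and would have no leaving-group character. The forecaster expected a barrier above those of ordinary polar additions. For the transition state, the forecaster expected C3-N8 to be a stretched single bond. It reasoned that this motion would drive the migration. The forecaster expected C7-C9 to be still long, with C7 roughly midway between its old and new partners. The forecaster concluded that the transition state would sit near the middle of the path.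

In the calculation, the path runs in one stage, across a saddle point with a single imaginary frequency of 834i cm-1. At that saddle point the reacting atoms C3, C7, C9 and N8 form a ring of four atoms. Unless something else is named, an energy here is an electronic energy at M06-2X/def2-TZVP on geometries from B3LYP-D3(BJ)/def2-SVP in the gas phase, and a barrier is counted from the minimum at the reactant end of the path. The climb to the saddle point comes out as a 78.9 kcal/mol barrier in electronic energy above the minimum at the reactant end of the path at M06-2X/def2-TZVP//B3LYP-D3(BJ)/def2-SVP in the gas phase. The blind forecast of 48.0 kcal/mol for the barrier in electronic energy above the minimum at the reactant end of the path at M06-2X/def2-TZVP//B3LYP-D3(BJ)/def2-SVP in the gas phase was 30.9 kcal/mol too low. The step as a whole has a reaction energy of -27.0 kcal/mol in electronic energy between the minima at the two ends of the path at M06-2X/def2-TZVP//B3LYP-D3(BJ)/def2-SVP in the gas phase.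

Next come the distances. C7 and C9 end the path with a C7-C9 distance of 1.55 Å at the product end of the path, and the saddle point has a C7-C9 distance of 2.43 Å at the transition state. The forecast of 2.15 Å for C7-C9 was 0.28 Å too short. The ring bond to nitrogen has a C3-N8 distance of 1.38 Å at the product end of the path, and the saddle point has a C3-N8 distance of 1.55 Å at the transition state. The forecast of 1.60 Å for C3-N8 was 0.05 Å too long, which counts as a hit. The bond that breaks shows a C7-C3 distance of 1.52 Å at the reactant end of the path and a C7-C3 distance of 2.07 Å at the transition state. At the saddle point C7 thus lies nearer to C3 than to C9, whereas the forecaster expected it roughly midway. Within the motion across the saddle point, C7-C3 makes up 72% of the stretching of the three forming and breaking bonds in the imaginary mode, while C7-C9 makes up 14% of the stretching of the three forming and breaking bonds in the imaginary mode and C3-N8 makes up 15% of the stretching of the three forming and breaking bonds in the imaginary mode.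

The bond orders are of Wiberg's kind, in the IAO basis and the charges are IAO charges, at B3LYP-D3(BJ)/def2-SVP. The saddle point carries a C7-C9 bond order of 0.21 at the transition state, a C3-N8 bond order of 0.76 and a C7-C3 bond order of 0.43. The carbon-nitrogen bond of the imine stands at a C9-N8 bond order of 1.37. Along the way, C7 carries -0.29 e on C7 at the reactant end of the path and -0.44 e on C7 at the transition state. N8 carries -0.42 e on N8 at the reactant end of the path and -0.34 e on N8 at the transition state. Bond by bond, C7-C9 has covered 22% of the way to its product bond order; C3-N8 has covered 66% of the way to its product bond order; C7-C3 has covered 55% of the way to its product bond order. C3-N8 is further along than C7-C9 at the transition state. Now the position of the saddle point on the path: the three forming and breaking bonds have made 48% of their change in bond order on average at the transition state. The blind forecast that the transition state would be central holds: the saddle point is central.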